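`COCC[C:1]#[CH:8].C1CO[BH:4]O1`

Start with what sits where. C8 is the terminal alkyne carbon and carries one hydrogen of its own. C1, the internal alkyne carbon, carries the methoxyethyl chain, and the ether oxygen of that chain stands two carbons away from C1. B4 carries H4 and two oxygens, and a two-carbon bridge ties those oxygens to each other to close the ring. As drawn, the reaction is `COCC[C:1]#[CH:8].C1CO[BH:4]O1>>COCC/[CH:1]=[CH:8]/[B:4]1OCCO1`.

As drawn, from left to right, this step is a hydroboration of an alkyne by a free monomeric borane, boron and hydrogen adding to one side over four centres.

Reading the two sides against each other, C8-B4 forms, C1-H4 forms and B4-H4 breaks. On the right-hand side, B4 stands on C8 and the former H4 stands on C1, with the chain and the boron ring drawn trans across the double bond.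

The forecaster reasoned that the oxygen lone pairs would feed the empty orbital on B4. It reasoned that such a boron would pull weakly on the triple bond and that the barrier would go up with that. The forecaster expected B4 to engage the triple bond at C8 ahead of the hydrogen transfer, so C8-B4 should change before C1-H4. The forecaster judged that the transition state would be central, with C8-B4 well formed while H4 would stay largely on B4. It reasoned that one transition state with no intermediate should lie on the path, so the step should run in one stage.

Now the calculated path. Barriers are counted from the complex of the two partners; unless something else is named they are given in electronic energy, in the gas phase, at B3LYP-D3(BJ)/def2-SVP. Charges are IAO charges and bond orders are Wiberg bond orders in the IAO basis.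

On the climb, keep an eye on the gap between C8 and B4, and on H4. 26% into the stretch of the path in which the bonds change, the electronic energy at B3LYP-D3(BJ)/def2-SVP in the gas phase stands at 30.8 kcal/mol above the complex of the two partners; C8-B4 is 1.98 Å long (bond order 0.31), C1-H4 is 2.11 Å long (0.01), B4-H4 is 1.22 Å long (0.88).

Where does the transition state lie? The transition state lies at 44% of the stretch of the path in which the bonds change. On that same point, the blind forecast that the transition state would be central does not hold: the three forming and breaking bonds have made 35% of their change in bond order at the transition state, on average: by that measure (under 40% early, over 60% late) it is early; where it lies on the way, in per cent of the stretch, is another measure.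

Do C8-B4 and C1-H4 change one after the other? The blind forecast that C8-B4 would change before C1-H4 along the path has the numbers leaning in its favour: they put C8-B4 ahead, though not by enough on every measure for a firm call. The forecast that the path would run in one stage holds: along the path the bonds change in one stage.

How high is the climb? The calculation gives a barrier of 38.6 kcal/mol in electronic energy above the complex of the two partners at ωB97M-V/def2-TZVP//B3LYP-D3(BJ)/def2-SVP in the gas phase. Beside it stands a barrier of 39.5 kcal/mol in electronic energy above the complex of the two partners at B3LYP-D3(BJ)/def2-SVP in the gas phase. The blind forecast of 25.0 kcal/mol for the barrier in electronic energy above the complex of the two partners at B3LYP-D3(BJ)/def2-SVP in the gas phase lies 14.5 kcal/mol under the calculated value.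

Past the barrier, H4 is the atom to follow, between B4 and C1. 77% into the stretch of the path in which the bonds change, the electronic energy at B3LYP-D3(BJ)/def2-SVP in the gas phase stands at 7.5 kcal/mol above the complex of the two partners; C8-B4 is 1.53 Å long (bond order 0.91), C1-H4 is 1.13 Å long (0.79), B4-H4 is 1.70 Å long (0.12).

The point at 77% of that stretch is not the path's end: its energy stands 51.1 kcal/mol above the minimum at the product end of the path. The step has a reaction energy in electronic energy between the minima at the two ends of the path at B3LYP-D3(BJ)/def2-SVP in the gas phase that comes to -43.6 kcal/mol.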